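`C[C:6]1=[CH:3][CH:7]=[CH:2]C1.C[N:1]=[O:8]>>C[C@:6]12C[C@H:2]([CH:7]=[CH:3]1)[O:8][N:1]2C`

`N#C[C:6]1=[CH:3][CH:7]=[CH:2]C1.C[N:1]=[O:8]>>C[N:1]1[C@:6]2(C#N)C[C@@H:2]([CH:7]=[CH:3]2)[O:8]1`

Each of the two reactions drawn here, read from left to right, is a hetero-Diels-Alder reaction of a diene with a heterodienophile.

One change between the two structures: C6 carries a methyl group in the methyl member and a cyano group in the cyano member. The rest of the drawing is shared. The diene in each member is a cyclopentadiene, a five-membered carbon ring: C6-C3 and C7-C2 are its double bonds, C3-C7 is the single bond between them, and an unlabelled methylene links C2 to C6. The partner in both members is nitrosomethane, with a methyl group on N1 and a double bond N1-O8. Two bonds form: C6-N1 and C2-O8. C6-C3 drops to a single bond, C7-C2 drops to a single bond, and N1-O8 drops to a single bond, while C3-C7 rises to a double bond. None of the drawn bonds breaks. The varied group sits directly on a reacting atom: C6 is a diene end and takes the new bond to N1. Each product is a bicycle: a six-membered ring of C6, C3, C7, C2, O8 and N1, bridged across C6 and C2 by the methylene. The varied group stays on bridgehead C6.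

The kind of energy and the medium stay the same throughout: electronic energy, in the gas phase; each structure is the one optimised at B3LYP-D3(BJ)/def2-SVP, whatever the level of its energy; both members' barriers are counted from the separated molecules; which barrier is the lower is said only for gaps over 1.0 kcal/mol. The members are compared by their exo transition states, and the endo ones are left out.

For the methyl member the barrier at B3LYP-D3(BJ)/def2-SVP is 13.1 kcal/mol, for the cyano member it is 16.9 kcal/mol: the two lie 3.8 kcal/mol apart, and the methyl member has the lower barrier.

At B3LYP-D3(BJ)/def2-TZVP the barrier is 17.3 kcal/mol for the methyl member and 21.2 kcal/mol for the cyano member: the two lie 3.9 kcal/mol apart, and the methyl member has the lower barrier.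

From B3LYP-D3(BJ)/def2-SVP to B3LYP-D3(BJ)/def2-TZVP the methyl member's barrier moves by +4.2 kcal/mol and the cyano member's by +4.3 kcal/mol; the gap between the two, counted as the cyano member's barrier less the methyl member's, changes from +3.8 kcal/mol to +3.9 kcal/mol, by 0.1 kcal/mol.

Among 509 counted pairs that 516 reactions of the class form, the sizes of the moves have these medians: 3.8 kcal/mol for a barrier, 0.3 kcal/mol for a gap; for eight of ten gaps the move is 0.9 kcal/mol or less; 357 of the pairs have a gap that is called at B3LYP-D3(BJ)/def2-SVP: at B3LYP-D3(BJ)/def2-TZVP the order is kept in 334 of these, turned round in 1 and too close to call in 22; this pair is one of those counted.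

As for a further pair of this class, the gap at B3LYP-D3(BJ)/def2-SVP carries over to B3LYP-D3(BJ)/def2-TZVP as it is, within 0.9 kcal/mol in eight cases of ten; a barrier by itself moves by 3.8 kcal/mol in the median, at least twice as far as a gap (0.3 kcal/mol); the 0.9 kcal/mol comes from the spread of the gaps' moves and says nothing of the error of either level.

Worked on this pair: a move of 0.1 kcal/mol, within the allowance of 0.9 kcal/mol; the pair's order holds: the methyl member has the lower barrier at B3LYP-D3(BJ)/def2-SVP and at B3LYP-D3(BJ)/def2-TZVP.

How often such an estimate holds was counted on some computed cases of the class; for further cases it may hold less often.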